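`Clc1ccc([C:2]([CH:9]=[C:10]=[O:1])=[O:6])cc1.C[C:5](C(F)(F)F)=[O:8]>>C[C@@:5]1(C(F)(F)F)[O:6][C:2](c2ccc(Cl)cc2)=[CH:9][C:10](=[O:1])[O:8]1`

`Clc1ccccc1[C:2]([CH:9]=[C:10]=[O:1])=[O:6].C[C:5](C(F)(F)F)=[O:8]>>C[C@@:5]1(C(F)(F)F)[O:6][C:2](c2ccccc2Cl)=[CH:9][C:10](=[O:1])[O:8]1`

Read from left to right, both reactions drawn here are of one class: each is a [4+2] cycloaddition of an alpha-oxoketene with a carbonyl compound to a 1,3-dioxin-4-one.

The 4-chlorophenyl member and the 2-chlorophenyl member share one ketone partner and one chain of reacting atoms. That ketone carries a methyl group and a trifluoromethyl group on its carbonyl carbon C5, whose oxygen is O8. The other partner in each member is a ketene joined to a ketone carbonyl group: C10 is the ketene carbon, double-bonded to O1 and to C9, and C9, which bears one hydrogen, is joined to the carbonyl carbon C2, whose oxygen is O6. In both reactions two bonds form: O6-C5 and C10-O8. No bond breaks. C5-O8 drops to a single bond, O6-C2 drops to a single bond, C9-C10 drops to a single bond, and C2-C9 rises to a double bond. Each product is a six-membered ring with two oxygen atoms in it. In that ring C5 stands between O6 and O8, and C10 carries O1 as a carbonyl oxygen outside the ring.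

The one change is the chlorophenyl group on C2. That atom forms no new bond; it stands in two bonds that change order, next to O6, one end of the new bond O6-C5. In the 4-chlorophenyl member the chlorine sits on the ring carbon opposite the one joined to C2; in the 2-chlorophenyl member it sits on the ring carbon adjacent to that one. In each product the chlorophenyl group remains on C2.

The geometries come from B3LYP-D3(BJ)/def2-SVP for both levels; either member's barrier starts from the separated molecules; the barriers are told in electronic energy, in the gas phase; gaps of 1.0 kcal/mol or less are left uncalled. For the 4-chlorophenyl member the barrier at M06-2X/def2-TZVP is 5.2 kcal/mol, for the 2-chlorophenyl member it is 3.9 kcal/mol; the 2-chlorophenyl member's is the lower by 1.3 kcal/mol. At ωB97M-V/def2-TZVP one finds a barrier of 3.6 kcal/mol for the 4-chlorophenyl member and of 2.1 kcal/mol for the 2-chlorophenyl member; between the two lies a gap of 1.5 kcal/mol, the 2-chlorophenyl member being the lower. With the change of level the 4-chlorophenyl member's barrier moves by -1.6 kcal/mol and the 2-chlorophenyl member's by -1.8 kcal/mol; the gap, the 2-chlorophenyl member's barrier less the 4-chlorophenyl member's, goes from -1.3 kcal/mol to -1.5 kcal/mol: a move of 0.2 kcal/mol. Over 628 counted pairs, made of 377 reactions of this class, by size, the median move is 1.3 kcal/mol for a barrier and 0.3 kcal/mol for a gap, and eight gaps of ten move by 0.6 kcal/mol or less; counted over the 302 pairs whose gap is called at M06-2X/def2-TZVP: the same order at ωB97M-V/def2-TZVP in 245, the other order in none, too close to call in 57; this pair is one of those counted. Turning to a further pair of the class, the gap at M06-2X/def2-TZVP carries over to ωB97M-V/def2-TZVP as it is, within 0.6 kcal/mol in eight cases of ten; the barriers themselves move at least twice as far: 1.3 kcal/mol in the median against 0.3 kcal/mol; how true either level is lies outside these numbers. This pair's own move of the gap, 0.2 kcal/mol, lies within the 0.6 kcal/mol of eight in ten; the order of the two holds, with the 2-chlorophenyl member the lower at M06-2X/def2-TZVP as at ωB97M-V/def2-TZVP.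

How often such an estimate holds was counted on some computed cases of the class; for further cases it may hold less often.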